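Before anything is claimed, look at what is drawn: `[CH2:4]=[C:8](c1csc(CN[C@H]2[C@@H]([C@H]3C(C)([C@@H](C2)C3)C)C)c1)C.C1[CH:1]CCCC1>>[C@H]12C[C@H](C1(C)C)[C@@H](C)[C@@H](C2)NCc1cc([C:8]([CH2:4][CH:1]2CCCCC2)C)cs1`. In the substrate, C8 carries a methyl group and a thiophene ring and is doubly bonded to C4, a methylene end with only hydrogens on it. The cyclohexyl radical brings C1, a ring carbon with one hydrogen, flanked by two ring methylene groups. Which bonds have to change? C4-C1 forms, and C4-C8 turns into a single bond. The change drawn is an attack of a carbon radical on the methylene end of a vinyl arene.

What can the structures alone suggest about the transition state? The forecaster reasoned that trading a pi bond for a sigma bond should be strongly exothermic and should leave a stabilised radical on C8. It concluded that the transition state should be early with a long forming bond. And the barrier? The forecaster assumed that dispersion would hold the partners below their separated energy and would raise the barrier measured from that minimum. It thought that tightening the pair should cost some entropy as well.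

So how long is the forming bond? The transition state shows a C4-C1 separation of 2.33 Å at the saddle, against a C4-C1 distance of 1.55 Å at the product end of the path. The blind forecast of 2.31 Å for C4-C1 at the transition state is 0.02 Å shorter than the calculated value. And the double bond of the substrate? Here the calculation returns C4-C8 of length 1.33 Å at the reactant end, a C4-C8 distance of 1.36 Å at the transition state and a C4-C8 distance of 1.50 Å at the end of the path.

What must a reader know before trusting a barrier? One convention comes first: the measure is gas-phase free energy (Grimme's treatment of low modes, 298 K, 1 atm), from the complex of the two partners. OrbMol v2 (a neural network potential) gave both energies and geometries. On that footing the calculation arrives at a barrier of 8.3 kcal/mol. The blind forecast of 8.5 kcal/mol for the barrier lies 0.2 kcal/mol over the calculated value. Where does the step finish? The calculation places the two sides at a -23.2 kcal/mol reaction energy, from start to end of the path. Just one starting arrangement and conformer of the partners was followed. The potential imitates ωB97M-V with def2-TZVPD.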